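Across `C/[N+:9]([CH2-:4])=[CH:3]/[C:10](C)=[O:6].FC(F)(F)OC[C:8]#[CH:2]>>C[N:9]1[CH2:4][CH:2]=[C:8](COC(F)(F)F)[C@H:3]1[C:10](C)=[O:6]`, two bonds have to be made, C3-C8 and C4-C2, and the drawing shows no bond that has to be broken outright.

The step drawn here, read from left to right, is a 1,3-dipolar cycloaddition of an azomethine ylide to an alkyne.

The three-atom partner, `C/[N+:9]([CH2-:4])=[CH:3]/[C:10](C)=[O:6]`, carries formal charges on two of its atoms. N9 is positive and bears a methyl group, C4 is a methylene end with the negative charge, and N9 is drawn double to C3. C3 holds a hydrogen and an acetyl group, whose carbonyl carbon is C10 and whose oxygen is O6. The other partner, `FC(F)(F)OC[C:8]#[CH:2]`, is an alkyne with its hydrogen on C2. Its second alkyne carbon, C8, carries a methylene group that leads through oxygen to the trifluoromethyl group.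

C4 has to bond to C2, and C3 has to bond to C8. In `C[N:9]1[CH2:4][CH:2]=[C:8](COC(F)(F)F)[C@H:3]1[C:10](C)=[O:6]`, the atoms N9, C4, C2, C8 and C3 make up a five-membered ring, and the formal charges are gone. C8-C2, triple in the alkyne, is drawn as a double bond in this ring, and N9-C3, double in the ylide, is drawn as a single bond. N9 keeps its methyl group, C3 keeps its acetyl group and C8 keeps its side chain. The transition state is s-cis: the non-reacting carbonyl group on C3 has its oxygen on the same side of its bond to C3 as the double bond from C3 to N9.

Unless the sentence names something else, read every energy as electronic energy at B3LYP-D3(BJ)/def2-SVP in the gas phase and every barrier as measured from the complex of the two partners. Throughout, the bond orders are of Wiberg's kind, in the IAO basis.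

The atoms to watch along the path are C3 with C8, and C4 with C2. In the calculation, the point at 3% of the stretch of the path in which the bonds change has an electronic energy at B3LYP-D3(BJ)/def2-SVP in the gas phase of 4.7 kcal/mol above the complex of the two partners, with 2.87 Å for C3-C8 (bond order 0.05), 2.71 Å for C4-C2 (0.07).

Where does the transition state lie? 31% of the stretch of the path in which the bonds change lies before the transition state. Early or late is judged here by the bond orders: on average the two forming bonds have come 23% of their way at the transition state (early under 40%, late over 60%), which makes it early; the place on the way, in per cent of the stretch, is a second measure.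

How high does the path stand at that saddle point? The calculation finds a barrier that comes to 8.3 kcal/mol in electronic energy above the complex of the two partners at B3LYP-D3(BJ)/def2-SVP in the gas phase. Beside it stands a barrier that comes to 9.9 kcal/mol in electronic energy above the complex of the two partners at ωB97M-V/def2-TZVP//B3LYP-D3(BJ)/def2-SVP in the gas phase. The path runs in one stage.

On the descent, the same pairs of atoms, C3 with C8 and C4 with C2, remain the ones to read. Further on, the point at 74% of the stretch of the path in which the bonds change has an electronic energy at B3LYP-D3(BJ)/def2-SVP in the gas phase of 21.2 kcal/mol below the complex of the two partners, with 2.07 Å for C3-C8 (bond order 0.64), 1.59 Å for C4-C2 (0.94).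

From the point at 74% of that stretch the energy has 37.0 kcal/mol yet to fall to the minimum at the product end of the path. The step has a reaction energy of -58.2 kcal/mol in electronic energy between the minima at the two ends of the path at B3LYP-D3(BJ)/def2-SVP in the gas phase.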